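Question: which bonds are made and broken in the step `C1COC([C:7](/[CH:4]=[CH:2]/COC[CH:9]=[CH2:3])=[CH2:8])O1>>C1COC([C:7]2=[CH:4][C@H:2]3COC[C@@H:9]3[CH2:3][CH2:8]2)O1`, and how high is its barrier?

The step drawn here, read from left to right, is an intramolecular Diels-Alder reaction.

Two bonds have to be made, C2-C9 and C8-C3. Among the bonds already present, C2-C4 drops to a single bond, C7-C8 drops to a single bond, C9-C3 drops to a single bond, and C4-C7 rises to a double bond.

The reactant `[CH2:3]=[CH:9]COC/[CH:2]=[CH:4]/[C:7](=[CH2:8])C1OCCO1` is one molecule that holds all of these atoms. C8, C7, C4 and C2 make up its conjugated diene, with double bonds between C7 and C8 and between C2 and C4; the second of these is drawn E. C8 is a methylene end. C7 bears a dioxolane ring, attached through the ring carbon that stands between the two oxygens. C4 bears one hydrogen. C2 bears one hydrogen and the start of a tether of three atoms: a methylene group, an ether oxygen and a second methylene group. The tether ends on C9, which bears one hydrogen and is double-bonded to C3, a methylene end. So this double bond carries the tether as its one substituent.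

The product `[CH:4]1=[C:7](C2OCCO2)[CH2:8][CH2:3][C@H:9]2COC[C@H:2]12` has a new six-membered carbon ring, C2, C4, C7, C8, C3 and C9, with its one double bond between C4 and C7 and the dioxolane ring on C7. The former tether and C2 and C9 now make up a new five-membered ring holding the ether oxygen, fused to the carbon ring at C2-C9. C2 and C9 are stereocentres, each with one hydrogen, and C3 and C8 are joined methylene groups.

Geometries from B3LYP-D3(BJ)/def2-SVP; on them electronic energies in the gas phase, barriers from the reactant at its lowest located minimum.

The barrier of this step: 26.4 kcal/mol at M06-2X/def2-TZVP; 26.4 kcal/mol at ωB97M-V/def2-TZVP; the move, 0.0 kcal/mol.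

That move has a median of +0.2 kcal/mol in its class (329 steps computed alike) and runs from -0.2 kcal/mol to +0.7 kcal/mol in eight of ten: this step lies inside that span.

The class's median move, +0.2 kcal/mol, is small: what counts on a next step of this class computed alike is the allowance: the barrier at M06-2X/def2-TZVP with the median added came within 0.5 kcal/mol of the barrier at ωB97M-V/def2-TZVP in eight of ten or more of these steps.

On this step itself 26.4 kcal/mol with the median added gives 26.6 kcal/mol, 0.2 kcal/mol from the 26.4 kcal/mol at ωB97M-V/def2-TZVP: within that allowance.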